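The structures as drawn are `C1CC([NH2+:9][BH3-:7])C1.COC[N:5]=[CH2:3]>>C1CC([NH:9][BH2:7])C1.COC[NH:5][CH3:3]`. The amine borane contains a four-membered carbon ring. N9 sits on that ring and carries H9, one further hydrogen and B7, and B7 carries H7 and two further hydrogens. N9 bears a formal positive charge and B7 a formal negative charge. The imine has a methylene end, C3, double-bonded to N5, and N5 carries a methoxymethyl group. The step drawn here, read from left to right, is a transfer of two hydrogens from an amine borane to an imine.

As drawn, H9 goes from N9 to N5, and H7 goes from B7 to C3. H9-N5 and H7-C3 form, H9-N9 and B7-H7 break, and C3-N5 drops to a single bond. Both transferred hydrogens come from the amine borane; the atoms that give them up, N9 and B7, are bonded to each other, and so are the atoms that receive them, N5 and C3. On the product side, C3 has become a methyl carbon, N5 carries the former H9, and the formal charges on N9 and B7 are gone.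

Unless something else is named, barriers are counted from the complex of the two partners and given in electronic energy, in the gas phase, at B3LYP-D3(BJ)/def2-SVP. Charges are IAO charges and bond orders are Wiberg bond orders in the IAO basis. At what lengths and bond orders do H9-N5, H7-C3, H9-N9 and B7-H7 stand on the climb? At 50% of the stretch of the path in which the bonds change, the electronic energy at B3LYP-D3(BJ)/def2-SVP in the gas phase is 14.5 kcal/mol above the complex of the two partners, with H9-N5 at 1.46 Å (bond order 0.28), H7-C3 at 1.49 Å (0.34), H9-N9 at 1.14 Å (0.61), B7-H7 at 1.35 Å (0.60). Where does the transition state lie? The transition state comes at 53% of the stretch of the path in which the bonds change. How far have the four bonds changed there? At the transition state the four forming and breaking bonds stand, on average, at 41% of their change in bond order; under 40% counts as early and over 60% as late, so it is central; the per cent of the stretch measures something else, the place on the way. How do the two bonds at H9 compare at the transition state? H9-N9 and H9-N5 are about equally far along at the transition state. And the two bonds at H7? At the transition state, B7-H7 and H7-C3 are about equally far along. Along the path the bonds change in one stage.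

How high does the transition state stand? The calculation gives a 14.9 kcal/mol barrier at B3LYP-D3(BJ)/def2-SVP in the gas phase, in electronic energy, above the complex of the two partners. Beside it stands a 20.3 kcal/mol barrier at ωB97M-V/def2-TZVP//B3LYP-D3(BJ)/def2-SVP in the gas phase, in electronic energy, above the complex of the two partners.

Beyond the transition state, the atoms to look at are H9 and H7, with their new partners N5 and C3. At 75% of the stretch of the path in which the bonds change, the electronic energy at B3LYP-D3(BJ)/def2-SVP in the gas phase is 6.4 kcal/mol below the complex of the two partners, with H9-N5 at 1.03 Å (bond order 0.80), H7-C3 at 1.13 Å (0.81), H9-N9 at 1.69 Å (0.10), B7-H7 at 1.71 Å (0.14). At 75% of that stretch the path is not yet at its end: the energy there lies 21.5 kcal/mol above the minimum at the product end of the path. The step has a -27.9 kcal/mol reaction energy at B3LYP-D3(BJ)/def2-SVP in the gas phase, in electronic energy, between the minima at the two ends of the path.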